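The forecaster could see the drawn structures, the bonds that change, the level, the medium and what was asked. Every number of the calculation stayed hidden from it. The reaction as drawn is `CC[C:8]#[N+:3][O-:9].C[C:7](Cl)=[CH2:6]>>CC[C:8]1=[N:3][O:9][C@@:7](C)(Cl)[CH2:6]1`. As drawn, from left to right, this step is a 1,3-dipolar cycloaddition of a nitrile oxide to an alkene. Partner A is `CC[C:8]#[N+:3][O-:9]`, which bears N3, C8 and O9, and partner B is `[CH2:6]=[C:7](C)Cl`, which bears C6 and C7. In partner A, C8 carries the ethyl group and is triply bonded to N3, N3 bears a formal positive charge, and O9 bears a formal negative charge. In partner B, C6 is a methylene end doubly bonded to C7, and C7 carries a methyl group and the chlorine. The two new bonds are C8-C6 and O9-C7, so the atoms C8, N3, O9, C7 and C6 close into a five-membered ring. C6-C7 drops to a single bond, the product keeps a double bond between C8 and N3, and C7 becomes a stereocentre.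

From these structures the forecaster reasoned that a step making two sigma bonds out of a linear dipole should release energy and should pass an early transition state, with the ring still far from formed. The forecaster expected C8 to reach C6 at a short distance because it took the carbon end of the dipole to be the softer end and mistook it for the more nucleophilic end, which in a nitrile oxide is the oxygen. The forecaster expected O9 to stay at a noticeably greater distance from C7 because O9 would have to approach a tertiary carbon bearing the chlorine and the methyl group. The forecaster guessed a figure for each of the two distances and one for the barrier in electronic energy in the gas phase.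

The calculation locates the saddle point with a single imaginary frequency of 421i cm-1. C8-C6 makes up 67% of the stretching of the two forming bonds in the imaginary mode, and O9-C7 makes up 33% of the stretching of the two forming bonds in the imaginary mode. The optimised structure has C8-C6 measuring 2.17 Å at the transition state. The forecast of 2.15 Å for C8-C6 was 0.02 Å too short, which counts as a hit. Turning to the carbon-oxygen contact, the same structure has O9-C7 measuring 2.42 Å. The forecast of 2.45 Å for O9-C7 was 0.03 Å too long, which counts as a hit. The product end of the path then closes the ring with C8-C6 measuring 1.51 Å at the product end of the path and O9-C7 measuring 1.40 Å.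

For the electronic side of the step, the charges are IAO charges and the bond orders are of Wiberg's kind, in the IAO basis, at B3LYP-D3(BJ)/def2-SVP. How far have the bonds come at the saddle point? The two new bonds stand at a bond order of 0.31 for C8-C6 at the transition state and a bond order of 0.19 for O9-C7. The bonds of the partners stand at a bond order of 2.11 for C8-N3, a bond order of 1.61 for C6-C7 and a bond order of 1.39 for N3-O9. C8-C6 has made 31% of its change in bond order, and O9-C7 has made 19% of its change in bond order. On average the two forming bonds stand at 25% of their change in bond order. The blind forecast that the transition state would be early holds: this is an early transition state.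

Next comes the charge passing between the two molecules. Across the partners, partner A has taken up 0.03 e of charge at the transition state, and partner B has given up 0.03 e of charge at the transition state. At the oxygen end, the path runs from a charge of -0.39 e on O9 at the reactant end of the path to a charge of -0.34 e on O9 at the transition state. The frontier orbitals of the separated molecules offer two pairings. The first uses the HOMO of partner A at -6.8 eV at B3LYP-D3(BJ)/def2-SVP and the LUMO of partner B at 0.0 eV at B3LYP-D3(BJ)/def2-SVP. The opposite pairing uses the HOMO of partner B at -6.9 eV at B3LYP-D3(BJ)/def2-SVP and the LUMO of partner A at 0.5 eV at B3LYP-D3(BJ)/def2-SVP. The gap from the HOMO of partner A to the LUMO of partner B at B3LYP-D3(BJ)/def2-SVP, 6.8 eV, is smaller than the gap from the HOMO of partner B to the LUMO of partner A at B3LYP-D3(BJ)/def2-SVP, 7.5 eV.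

The energies remain. Energies are given in electronic energy at ωB97M-V/def2-TZVP//B3LYP-D3(BJ)/def2-SVP in the gas phase and a barrier is counted from the separated molecules, unless something else is named. The step as a whole comes to a -53.0 kcal/mol reaction energy in electronic energy between the separate, relaxed molecules of the two sides at ωB97M-V/def2-TZVP//B3LYP-D3(BJ)/def2-SVP in the gas phase. Level after level on the same structures (the saddle point and the minima on both sides, from B3LYP-D3(BJ)/def2-SVP), the barrier in electronic energy above the separated molecules in the gas phase reads 10.3 kcal/mol at B3LYP-D3(BJ)/def2-SVP, 12.9 kcal/mol at B3LYP-D3(BJ)/def2-TZVP, 15.3 kcal/mol at M06-2X/6-311+G(d,p), 15.4 kcal/mol at ωB97X-D/6-311+G(d,p) and 15.0 kcal/mol at ωB97M-V/def2-TZVP. The blind forecast of 13.0 kcal/mol for the barrier in electronic energy above the separated molecules at ωB97M-V/def2-TZVP//B3LYP-D3(BJ)/def2-SVP in the gas phase was 2.0 kcal/mol too low, which counts as a hit.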